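The path starts at the reactant end, where every bond still stands as drawn on the left of `O=[N+]([O-])c1ccc(N2[CH2:5][CH:6]=[CH:1][CH2:8]2)cc1>>O=[N+]([O-])c1ccc(-n2[cH:5][cH:6][cH:1][cH:8]2)cc1.[H][H]`. The step drawn here, read from left to right, is a loss of dihydrogen from a five-membered ring (a 1,4-elimination across the ring).

The reactant, `O=[N+]([O-])c1ccc(N2[CH2:5][CH:6]=[CH:1][CH2:8]2)cc1`, holds a five-membered ring of four carbons and one nitrogen, with one carbon-carbon double bond in it. Walking round the ring from the nitrogen, one meets C5, then C6, then C1, then C8, and then the nitrogen again. The double bond joins C6 and C1. C5 and C8 are the two methylene carbons: each is bonded to the ring nitrogen on one side and to a carbon of the double bond on the other. C5 bears H5 and a second hydrogen, and C8 bears H8 and a second hydrogen. C6 and C1 bear one hydrogen each, and hydrogen is the only thing attached to the four ring carbons apart from their ring neighbours. The one substituent stands on the ring nitrogen: a benzene ring with a nitro group para to that nitrogen. The nitrogen lies directly between C5 and C8, so this nitrophenyl group sits on the atom next to both methylene carbons.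

Getting to the right-hand side takes one hydrogen from each methylene carbon. H5-C5 breaks and C8-H8 breaks. H5 and H8 start on two different carbons that are not bonded to each other, and H5-H8 forms as the new bond, which gives dihydrogen, `[H][H]`. Inside the ring, C5-C6 rises to a double bond, C1-C8 rises to a double bond, and C6-C1 drops to a single bond. C5 and C8 each keep one hydrogen. What comes out is `O=[N+]([O-])c1ccc(-n2cccc2)cc1`, a pyrrole whose nitrogen bears the same nitrophenyl group. The nitro group and the benzene ring are drawn the same on both sides. So two bonds to hydrogen break and one bond between hydrogens forms, while three ring bonds change their order in the same step. How far have the three forming and breaking bonds come at the saddle point?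

Energies are electronic, at B3LYP-D3(BJ)/def2-SVP in the gas phase, counted from the minimum at the reactant end of the path; how far a bond has come means the share made of its change in Wiberg bond order between the path's two ends. The step has a barrier of 57.3 kcal/mol and a reaction energy of +13.1 kcal/mol. The saddle point in numbers: H5-H8 1.10 Å (bond order 0.40), H5-C5 1.50 Å (bond order 0.48) and C8-H8 1.50 Å (bond order 0.48). On the mean the three forming and breaking bonds have come 45% of their way at the saddle point; the 159 steps of its class computed alike show a median of 47%, eight of ten between 45% and 55%: this step lies at the lower edge of that span, within a point of its end. Of these steps the half with a reaction energy of +9.0 kcal/mol or under has its saddle points at a median of 45%, the other half at 48%: in this class the bonds have come less far at the saddle points of the less uphill steps; this step is of the more uphill half. Three classes computed alike, in the order of their median reaction energies, each with that median and with the median of how far the bonds have come at its saddle points: a Curtius rearrangement, 205 steps: -47.6 kcal/mol, 34%; a Wolff rearrangement, 96 steps: -23.2 kcal/mol, 40%; this step's class, 159 steps: +9.0 kcal/mol, 47%. A next step of this step's class has 8 points to allow for around the class's median: eight of ten or more of its steps keep within that; less far the less uphill that next step is. At the more reliable ωB97M-V/def2-TZVP the median reaction energy for the Curtius rearrangement would be about -56 kcal/mol in place of -47.6 kcal/mol. At ωB97M-V/def2-TZVP the median reaction energy for the Wolff rearrangement would be about -33 kcal/mol in place of -23.2 kcal/mol.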